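Start with what sits around the reacting atoms. The anion `C=C[O-:4]` carries its negative charge on O4, and O4 sits directly on a vinyl group. The ketone `[CH2:5]=[CH:7][C:2](=[O:8])C(C)(C)C` has its carbonyl carbon C2 flanked by a tert-butyl group and a vinyl group. In that vinyl group C7 is joined to C2, and C5 is the bare methylene end with no substituent on it. Written out with labels, the step is `C=C[O-:4].CC(C)(C)[C:2]([CH:7]=[CH2:5])=[O:8]>>C=C[O:4][CH2:5]/[CH:7]=[C:2](/C(C)(C)C)[O-:8]`. The step drawn here, read from left to right, is a conjugate addition to an unsaturated carbonyl compound. O4-C5 forms, C5-C7 drops to a single bond, C7-C2 rises to a double bond and C2-O8 drops to a single bond. In the product as drawn the negative charge stands on O8, and the tert-butyl group is still on C2.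

From these structures one would expect an open approach to C5, with a terminal vinyl ketone as a strongly activated partner. The forecaster reasoned that the charge lay largely on oxygen, and it judged attack through O4 reasonable. The forecaster thought the tert-butyl group would twist the carbonyl slightly out of conjugation, and mistakenly supposed that this would make the ketone a little easier to attack, though any such twist would make C5 less electrophilic. It pictured an anion adding to an activated alkene in a polar continuum. The forecaster reasoned that trading a carbon-carbon pi bond for a carbon-oxygen single bond should pay on its own. It argued that the charge would move from an aldehyde enolate onto a somewhat more basic ketone enolate, and that this would count against the gain. The step should be downhill overall.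

To put figures on this step, note that unless something else is named, an energy here is an electronic energy at ωB97M-V/def2-TZVP on geometries from B3LYP-D3(BJ)/ma-def2-SVP (with p functions on hydrogen) in a conductor-like polarizable continuum model of dimethyl sulfoxide, and a barrier is counted from the separated molecules; the geometries were optimised in that medium too. For the attack of O4 on C5, the calculation finds a barrier in electronic energy above the separated molecules at ωB97M-V/def2-TZVP//B3LYP-D3(BJ)/ma-def2-SVP (with p functions on hydrogen) in a conductor-like polarizable continuum model of dimethyl sulfoxide that comes to 3.6 kcal/mol. On that climb, the blind forecast of 9.0 kcal/mol for the barrier in electronic energy above the separated molecules at ωB97M-V/def2-TZVP//B3LYP-D3(BJ)/ma-def2-SVP (with p functions on hydrogen) in a conductor-like polarizable continuum model of dimethyl sulfoxide came out 5.4 kcal/mol too high.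

Two partners can also be counted from the complex they form at the reactant end of the path. Counted that way, the step has a barrier in electronic energy above the complex of the two partners at ωB97M-V/def2-TZVP//B3LYP-D3(BJ)/ma-def2-SVP (with p functions on hydrogen) in a conductor-like polarizable continuum model of dimethyl sulfoxide that comes to 6.4 kcal/mol. The method that supplied the geometries gives its own count of the gap between the two zeros. Counted from the complex of the two partners the barrier in electronic energy at B3LYP-D3(BJ)/ma-def2-SVP (with p functions on hydrogen) in a conductor-like polarizable continuum model of dimethyl sulfoxide is 2.4 kcal/mol higher than counted from the separated molecules. One caution: in a basis of this size each partner borrows the other's basis functions once the two are close, which lowers the complex and the transition state by a few kcal/mol against the separated molecules (basis-set superposition).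

How far does the barrier move when the method changes? Keeping the structures of the saddle point and of the minima on both sides as B3LYP-D3(BJ)/ma-def2-SVP (with p functions on hydrogen) gave them, the barrier in electronic energy above the separated molecules in a conductor-like polarizable continuum model of dimethyl sulfoxide is 3.7 kcal/mol at B3LYP-D3(BJ)/ma-def2-SVP (with p functions on hydrogen), 3.6 kcal/mol at M06-2X/def2-TZVP, 4.6 kcal/mol at ωB97X-D/def2-TZVP and 3.6 kcal/mol at ωB97M-V/def2-TZVP.

What remains is the surrounding medium, and how much of the barrier hangs on it. Going from the gas phase to a conductor-like polarizable continuum model of dimethyl sulfoxide at B3LYP-D3(BJ)/ma-def2-SVP (with p functions on hydrogen), both on the geometries optimised in a conductor-like polarizable continuum model of dimethyl sulfoxide, in electronic energy, raises the barrier, counted from the separated molecules, by 17.6 kcal/mol. Beside it stand two further media. Going from the gas phase to a conductor-like polarizable continuum model of dichloromethane at B3LYP-D3(BJ)/ma-def2-SVP (with p functions on hydrogen), both on the geometries optimised in a conductor-like polarizable continuum model of dimethyl sulfoxide, in electronic energy, raises the barrier, counted from the separated molecules, by 16.0 kcal/mol. Going from the gas phase to a conductor-like polarizable continuum model of water at B3LYP-D3(BJ)/ma-def2-SVP (with p functions on hydrogen), both on the geometries optimised in a conductor-like polarizable continuum model of dimethyl sulfoxide, in electronic energy, raises the barrier, counted from the separated molecules, by 17.7 kcal/mol.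

Where does the step lead? The step delivers a reaction energy of -4.5 kcal/mol in electronic energy between the separate, relaxed molecules of the two sides at ωB97M-V/def2-TZVP//B3LYP-D3(BJ)/ma-def2-SVP (with p functions on hydrogen) in a conductor-like polarizable continuum model of dimethyl sulfoxide. The blind forecast of -11.0 kcal/mol for the reaction energy in electronic energy between the separate, relaxed molecules of the two sides at ωB97M-V/def2-TZVP//B3LYP-D3(BJ)/ma-def2-SVP (with p functions on hydrogen) in a conductor-like polarizable continuum model of dimethyl sulfoxide came out 6.5 kcal/mol too low. The path itself shows a reaction energy of -1.8 kcal/mol in electronic energy between the minima at the two ends of the path at ωB97M-V/def2-TZVP//B3LYP-D3(BJ)/ma-def2-SVP (with p functions on hydrogen) in a conductor-like polarizable continuum model of dimethyl sulfoxide. The method behind the geometries gives a reaction energy of 1.3 kcal/mol in electronic energy between the minima at the two ends of the path at B3LYP-D3(BJ)/ma-def2-SVP (with p functions on hydrogen) in a conductor-like polarizable continuum model of dimethyl sulfoxide.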